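First the drawing, with the reacting atoms labelled: `O=[S:8]1(=O)[CH2:10][CH:6]=[CH:4][CH:5]=[C:7](Br)[CH2:3]1>>O=[S:8]=O.Br[C:7](/[CH:5]=[CH:4]\[CH:6]=[CH2:10])=[CH2:3]`. The reactant is a seven-membered ring. S8 carries two oxygens and sits between two methylene carbons, C10 and C3. The bromine sits on C7, which is joined to C3 and C5. C6-C4 and C5-C7 are the ring's double bonds, and C4 links them.

Reading across the arrow, C10-S8 breaks and C3-S8 breaks. C6-C4 drops to a single bond and C5-C7 drops to a single bond. C10-C6 rises to a double bond, C4-C5 rises to a double bond and C7-C3 rises to a double bond. The step drawn here, read from left to right, is a cheletropic loss of sulfur dioxide from a 2,7-dihydrothiepine 1,1-dioxide to a hexa-1,3,5-triene whose middle double bond is cis along the chain.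

The forecaster reasoned that the flexible ring should reach a twisted boat-like shape at small cost. It also expected a real price for stretching two strong carbon-sulfur bonds at once. It judged the bromine on C7 to be a weak spectator. The forecaster guessed a barrier from that balance. For the whole step, the forecaster thought that losing two carbon-sulfur single bonds would be costly. It expected the conjugated triene and the bonding in sulfur dioxide to offset that cost. It guessed a mildly uphill step overall.

Now for the height of the climb. Barriers are counted from the reactant at its lowest located minimum; unless something else is named they are given in electronic energy, in the gas phase, at ωB97M-V/def2-TZVP//B3LYP-D3(BJ)/def2-SVP. The calculation gives a 36.2 kcal/mol barrier in electronic energy above the reactant at its lowest located minimum at ωB97M-V/def2-TZVP//B3LYP-D3(BJ)/def2-SVP in the gas phase. The blind forecast of 30.0 kcal/mol for the barrier in electronic energy above the reactant at its lowest located minimum at ωB97M-V/def2-TZVP//B3LYP-D3(BJ)/def2-SVP in the gas phase lies 6.2 kcal/mol under the calculated value.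

What about the place the count starts from? A second starting point gives a 36.2 kcal/mol barrier in electronic energy above the minimum at the reactant end of the path at ωB97M-V/def2-TZVP//B3LYP-D3(BJ)/def2-SVP in the gas phase.

What happens when only the level of theory changes? The barrier in electronic energy above the reactant at its lowest located minimum in the gas phase, always with the saddle point and the minima on both sides as optimised at B3LYP-D3(BJ)/def2-SVP, comes to 19.6 kcal/mol at B3LYP-D3(BJ)/def2-SVP, 31.4 kcal/mol at M06-2X/6-31G(d), 33.5 kcal/mol at M06-2X/def2-TZVP, 35.0 kcal/mol at ωB97X-D/def2-TZVP and 36.2 kcal/mol at ωB97M-V/def2-TZVP. Taking the shifts one at a time, going from B3LYP-D3(BJ)/def2-SVP to M06-2X/6-31G(d)//B3LYP-D3(BJ)/def2-SVP, in electronic energy in the gas phase, raises the barrier, counted from the reactant at its lowest located minimum, by 11.8 kcal/mol. Next, going from B3LYP-D3(BJ)/def2-SVP to M06-2X/def2-TZVP//B3LYP-D3(BJ)/def2-SVP, in electronic energy in the gas phase, raises the barrier, counted from the reactant at its lowest located minimum, by 13.9 kcal/mol. Then going from B3LYP-D3(BJ)/def2-SVP to ωB97X-D/def2-TZVP//B3LYP-D3(BJ)/def2-SVP, in electronic energy in the gas phase, raises the barrier, counted from the reactant at its lowest located minimum, by 15.4 kcal/mol.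

Continuum solvents come last. Going from the gas phase to a conductor-like polarizable continuum model of acetonitrile at B3LYP-D3(BJ)/def2-SVP, in electronic energy, moves the barrier, counted from the reactant at its lowest located minimum, by 0.9 kcal/mol, which counts as about the same, and going from the gas phase to the SMD (solvation model based on density) continuum model of acetonitrile at B3LYP-D3(BJ)/def2-SVP, in electronic energy, raises the barrier, counted from the reactant at its lowest located minimum, by 1.1 kcal/mol. Two more models remain. Going from the gas phase to a conductor-like polarizable continuum model of toluene at B3LYP-D3(BJ)/def2-SVP, in electronic energy, moves the barrier, counted from the reactant at its lowest located minimum, by 0.6 kcal/mol, which counts as about the same, and going from the gas phase to the SMD (solvation model based on density) continuum model of toluene at B3LYP-D3(BJ)/def2-SVP, in electronic energy, moves the barrier, counted from the reactant at its lowest located minimum, by 0.5 kcal/mol, which counts as about the same.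

Now to where the step leads. The path ends with a reaction energy of 21.0 kcal/mol in electronic energy between the minima at the two ends of the path at ωB97M-V/def2-TZVP//B3LYP-D3(BJ)/def2-SVP in the gas phase. Beside it stands a reaction energy of 10.9 kcal/mol in electronic energy between the minima at the two ends of the path at B3LYP-D3(BJ)/def2-SVP in the gas phase. Then comes a reaction energy of 20.2 kcal/mol in electronic energy between the separate, relaxed molecules of the two sides at ωB97M-V/def2-TZVP//B3LYP-D3(BJ)/def2-SVP in the gas phase. The blind forecast of 6.0 kcal/mol for the reaction energy in electronic energy between the separate, relaxed molecules of the two sides at ωB97M-V/def2-TZVP//B3LYP-D3(BJ)/def2-SVP in the gas phase lies 14.2 kcal/mol under the calculated value.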